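At the reactant end of the path, before any bond has started to change, the molecule is a closed four-membered ring of carbon atoms, and the step carries it to an open chain: `CC(C)[C@@:3]1(F)[CH:4]=[CH:7][C:8]1=O>>CC(C)/[C:3](F)=[CH:4]/[CH:7]=[C:8]=O`. As drawn, from left to right, this step is an electrocyclic ring opening of a cyclobutenone to a vinylketene.

In the reactant the ring runs through C3, C4, C7 and C8, and C8 closes it by its single bond to C3. C3 is the one saturated carbon of the ring. It carries a fluorine atom and an isopropyl group, and with these two groups and its two different ring neighbours it is a stereocentre, drawn with a defined configuration. C4 and C7 are the alkene carbons of the ring: a double bond joins them, and each carries one hydrogen. C8 is the carbonyl carbon, doubly bonded to its oxygen and singly bonded to C7 and to C3. Of the four ring carbons, C3 alone carries a group other than hydrogen or the carbonyl oxygen, and C3 is one of the two ends of the ring bond that is lost. The other end, C8, carries the oxygen.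

The product holds the same atoms in an open chain that runs from C3 through C4 and C7 to C8 and on to the oxygen. C3 keeps its fluorine atom and its isopropyl group, but it is now an alkene carbon, and the stereocentre of the reactant is gone. C4 and C7 each keep their hydrogen. C8 now has two neighbours, C7 and the oxygen, with a double bond to each, and this is the ketene end of the chain.

Four bonds of the ring change. C8-C3 breaks, and this is the one bond that breaks. C4-C3 rises to a double bond. C8-C7 also rises to a double bond. C7-C4 drops to a single bond. The step makes no bond between atoms that are unbonded in the reactant, and the carbon-oxygen double bond is drawn alike on both sides.

How far a bond has come means the share that it has made of its change in Wiberg bond order between the path's two ends; energies are electronic, at B3LYP-D3(BJ)/def2-SVP, in the gas phase, counted from the minimum at the reactant end of the path. This step's barrier is 33.9 kcal/mol and its reaction energy -8.7 kcal/mol. At the saddle point C8-C3 measures 2.11 Å (bond order 0.40). The breaking bond has come 59% of its way at the saddle point; the 632 steps of its class computed alike show a median of 59%, eight of ten between 56% and 63%: this step lies inside that span. Halved at the median of their reaction energies, -1.5 kcal/mol, these steps show a median of 58% at the saddle points of the half with the lower reaction energies and of 60% in the other half: in this class the bonds have come less far at the saddle points of the steps with the lower reaction energies; this step is of the half with the lower reaction energies. Its class beside two others computed alike, in the order of their median reaction energies; each gives that median and the median of how far the bonds have come at the saddle points: a 1,3-dipolar cycloaddition of a nitrile oxide to an alkene, 1,461 steps: -34.6 kcal/mol, 26%; a 1,3-dipolar cycloaddition of a diazo compound to an alkene, 657 steps: -23.3 kcal/mol, 34%; this step's class, 632 steps: -1.5 kcal/mol, 59%. A next step of this step's class has 4 points to allow for around the class's median: eight of ten or more of its steps keep within that; less far the lower that next step's reaction energy. At the more reliable ωB97M-V/def2-TZVP the median reaction energy for the 1,3-dipolar cycloaddition of a nitrile oxide to an alkene would be about -45 kcal/mol in place of -34.6 kcal/mol. At ωB97M-V/def2-TZVP the median reaction energy for the 1,3-dipolar cycloaddition of a diazo compound to an alkene would be about -31 kcal/mol in place of -23.3 kcal/mol.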